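`COc1ccc([C:4](=[O:2])[SiH3:3])cc1`

The bonds to be made and broken here are those among the labelled atoms Si3, O2 and C4: `COc1ccc([C:4](=[O:2])[SiH3:3])cc1>>COc1ccc([C:4][O:2][SiH3:3])cc1`. As drawn, from left to right, this step is a 1,2-shift of silicon from carbon to oxygen in an acylsilane.

Start with the left-hand structure, as you would with a bottle label. C4 is the carbonyl carbon, and it has three partners: O2 through a double bond, Si3 through a single bond, and a carbon of the benzene ring through a single bond. O2 carries nothing beyond C4. Si3 carries three hydrogens besides C4, and these three hydrogens are drawn on silicon on both sides of the arrow. The benzene ring has two substituents, para to each other: C4 on one ring carbon and a methoxy group on the opposite one. The methoxy group and the ring atoms carry no labels, and they appear unchanged on the right.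

Now the bookkeeping. One bond forms, one breaks, and one changes its order. Si3-O2 forms, a new single bond from silicon to the carbonyl oxygen. Si3-C4 breaks, and the carbonyl carbon parts with its silicon. C4-O2 drops to a single bond. In the starting material, O2 and Si3 are both attached to C4 and have no bond to each other.

The product is a silyl ether of a carbene, with a new chain running from the ring through C4 and O2 to Si3. C4 now bears two single bonds, one to the ring and one to O2, and it is a neutral carbene carbon as drawn. O2 now bears C4 and Si3, and Si3 bears O2 and its three hydrogens.

In this class one molecule passes through the saddle point; level, geometries and harmonic frequencies: B3LYP-D3(BJ)/def2-SVP, gas phase; both barriers count from the reactant at its lowest located minimum. Vibrations keep half a quantum each even at absolute zero: the zero-point energy; its change on the way to the saddle point goes into the barrier. 33.9 kcal/mol in electronic energy, 33.6 kcal/mol with zero-point energy: a correction of -0.3 kcal/mol. 81 reactions of the class are counted: their median correction is -0.7 kcal/mol, and four of five run from -1.1 kcal/mol to -0.4 kcal/mol. For a further reaction of the class: its electronic barrier less 0.7 kcal/mol, margin 0.4 kcal/mol: enough in at least four of five counted reactions. Here: 33.2 kcal/mol with the median correction, 33.6 kcal/mol by the calculation: 0.4 kcal/mol apart, inside the margin.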